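What can be read off the drawings before any energy is known? In both reactions a secondary amine meets dinitrogen: `[H]/N=C\C[NH:9]C.[N:4]#[N:5]>>[H]/N=C\C[N:9](C)/[N:4]=[N:5]\[H]` for the 2-iminoethyl (cis) member and `C#CC[NH:9]C.[N:4]#[N:5]>>C#CC[N:9](C)/[N:4]=[N:5]\[H]` for the propargyl member. N9 carries H9, a methyl group and a methylene group. N9-N4 forms, N5-H9 forms, and N9-H9 breaks. The reacting atoms N9, N4, N5 and H9 form a ring of four atoms at the transition state.

What is changed, and where? The group on N9. The methylene carbon stays in both. Beyond it stands an imine carbon with its nitrogen and hydrogen in one amine, `[H]/N=C\CNC`, and a terminal alkyne in the other, `C#CCNC`. The change sits one methylene away from an atom that gains one bond and gives up another.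

What would one make of this without a calculation? The forecaster reasoned that both groups would pull on N9 through the chain to about the same degree. It thought that the alkyne would offer nothing able to reach back to the reacting atoms. The imine hydrogen, in the forecaster's view, could lean toward N5 or N4 as negative character was expected to build there. The forecaster assumed that part of this contact might already be present in the complex of the partners. It therefore expected the 2-iminoethyl (cis) member to have the lower barrier, with a gap between the two that it also guessed.

A convention has to be fixed before any energy: what follows is electronic energy at ωB97M-V/def2-TZVP on geometries from B3LYP-D3(BJ)/def2-SVP in the gas phase wherever nothing else is named, with each barrier counted from the complex of the two partners. On the order of the two barriers, the blind forecast that the 2-iminoethyl (cis) member would have the lower barrier does not hold: the barrier in electronic energy above the complex of the two partners at ωB97M-V/def2-TZVP//B3LYP-D3(BJ)/def2-SVP in the gas phase for the 2-iminoethyl (cis) member, 99.7 kcal/mol, is higher than that for the propargyl member, 97.5 kcal/mol. As to the size of the gap, the blind forecast of 1.5 kcal/mol for the gap by which the 2-iminoethyl (cis) member would lie below the other, both barriers taken in electronic energy above the complex of the two partners at ωB97M-V/def2-TZVP//B3LYP-D3(BJ)/def2-SVP in the gas phase, came out 3.7 kcal/mol too large. Stated from one member to the other, the barrier in electronic energy above the complex of the two partners at ωB97M-V/def2-TZVP//B3LYP-D3(BJ)/def2-SVP in the gas phase of the propargyl member lies 2.2 kcal/mol below that of the 2-iminoethyl (cis) member.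

What do the transition states look like? One definition comes in here: by bond order is meant the Wiberg bond order in the IAO basis, at B3LYP-D3(BJ)/def2-SVP. The group hangs on N9. Which bonds touch that atom? N9-H9 is one, and it hands its hydrogen to N5. In the calculation, at the transition state of the 2-iminoethyl (cis) member, N9-H9 and N5-H9 are about equally far along, and at the transition state of the propargyl member, N9-H9 and N5-H9 are about equally far along. The other bond at N9 is N9-N4, and for one member there is an answer: N5-H9 is further along than N9-N4 at the transition state of the 2-iminoethyl (cis) member. Set side by side, the two members are about the same in the mean share of their change in bond order that the three forming and breaking bonds have made, the share of its change in bond order that N5-H9 has made, the share of its change in bond order that N9-N4 has made, the share of its change in bond order that N9-H9 has made and the synchronicity, all at the transition state. On the position along the path, the transition state is late in both members.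

Where does the step end? For the two products `[H]/N=C\CN(C)/N=N\[H]` and `[H]/N=N\N(C)CC#C`, the reaction energy in electronic energy between the minima at the two ends of the path at ωB97M-V/def2-TZVP//B3LYP-D3(BJ)/def2-SVP in the gas phase for the propargyl member, 59.1 kcal/mol, is lower than that for the 2-iminoethyl (cis) member, 61.2 kcal/mol.

How do the barriers look at the geometry's own level? The optimised structures yield a barrier of 88.5 kcal/mol in electronic energy above the complex of the two partners at B3LYP-D3(BJ)/def2-SVP in the gas phase for the 2-iminoethyl (cis) member. Beside it stands a barrier of 86.6 kcal/mol in electronic energy above the complex of the two partners at B3LYP-D3(BJ)/def2-SVP in the gas phase for the propargyl member.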